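The forecaster could see the structures of the two molecules, the bonds that change, the level, the medium and the question asked; it could see no number of the calculation, neither an energy nor a length nor a bond order. Partner A is `N[CH2:5][CH2:6][OH:2]`, which bears O2, C5, C6 and H2, and partner B is `[H]/[N:7]=[CH:3]\CO`, which bears C3 and N7. In partner A, C5 carries the amino group and is joined to C6, C6 carries O2, and O2 carries H2. In partner B, C3 is doubly bonded to N7 and carries the hydroxymethyl group. Two bonds form and two break: C5-C6 breaks and C5-C3 forms, O2-H2 breaks and N7-H2 forms. C6-O2 rises to a double bond and C3-N7 drops to a single bond. C6 leaves with O2 as `[CH2:6]=[O:2]`, and the second product, `N[CH2:5][CH:3]([NH2:7])CO`, has C3 bearing N7, C5 and the hydroxymethyl group. The reacting atoms O2, H2, N7, C3, C5 and C6 form a ring of six atoms at the transition state.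

The forecaster reasoned that nothing activated the saturated bond C5-C6. The forecaster reasoned that the push would come from O2 as H2 left. The forecaster judged the imine a weak acceptor. It thought the hydroxymethyl group on C3 would offer scant stabilisation to carbanionic character at C5. The forecaster assumed that the gas phase would do nothing to stabilise separated charge. A cyclic transfer of a carbon fragment with a proton shuttled along should therefore cost more than an ene transfer of hydrogen alone. The forecaster inferred a figure for the barrier from this picture.

The forecaster argued that exchanging one carbon-carbon bond for another, and one double bond for another, would leave the energy close to even. The transition state should then sit near the middle of the path. Both partial carbon-carbon bonds would be stretched at that point. The forecaster reasoned that C5-C3 would be the longer of the two because C5-C6 would start from a full bond. The forecaster then inferred a length for each.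

Energies come next, and with them the convention: the level is ωB97M-V/def2-TZVP//B3LYP-D3(BJ)/def2-SVP in the gas phase and the energies are given in electronic energy, unless something else is named; a barrier is counted from the complex of the two partners. With the saddle point and the minima on both sides kept as optimised at B3LYP-D3(BJ)/def2-SVP, the barrier in electronic energy above the complex of the two partners in the gas phase comes to 60.7 kcal/mol at B3LYP-D3(BJ)/def2-SVP, 69.1 kcal/mol at M06-2X/def2-TZVP and 70.4 kcal/mol at ωB97M-V/def2-TZVP. The blind forecast of 42.0 kcal/mol for the barrier in electronic energy above the complex of the two partners at ωB97M-V/def2-TZVP//B3LYP-D3(BJ)/def2-SVP in the gas phase lies 28.4 kcal/mol under the calculated value. The two partners pay for the geometry of the saddle point separately. The electronic distortion energy of partner A at B3LYP-D3(BJ)/def2-SVP in the gas phase, 112.8 kcal/mol, is larger than that of partner B, 12.3 kcal/mol. Against these costs stands an electronic interaction energy of -70.2 kcal/mol between the two distorted partners at the transition state at B3LYP-D3(BJ)/def2-SVP in the gas phase.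

The geometry of the saddle point is the next question. In the optimised structure, the forming carbon-carbon bond shows a C5-C3 distance of 2.46 Å at the transition state and a C5-C3 distance of 1.54 Å at the product end of the path. The blind forecast of 2.15 Å for C5-C3 at the transition state is 0.31 Å shorter than the calculated value. The breaking carbon-carbon bond shows a C5-C6 distance of 1.53 Å at the reactant end of the path and a C5-C6 distance of 2.12 Å at the transition state. The forecast of 2.05 Å for C5-C6 is 0.07 Å shorter than the calculated value and counts as a hit. The proton in transit has an O2-H2 distance of 0.98 Å at the reactant end of the path and an O2-H2 distance of 1.49 Å at the transition state. On the receiving side stand an N7-H2 distance of 1.09 Å and an N7-H2 distance of 1.02 Å at the product end of the path.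

For the extent of each change, the charges are IAO charges and the bond orders are of Wiberg's kind, in the IAO basis, at B3LYP-D3(BJ)/def2-SVP. Among the carbon-carbon bonds, C5-C3 has made 27% of its change in bond order at the transition state, and C5-C6 has made 52% of its change in bond order. On the side of the proton, N7-H2 has made 71% of its change in bond order, and O2-H2 has made 73% of its change in bond order. At the transition state, O2-H2 and N7-H2 are about equally far along. Along the path N7-H2 changes before C5-C3. The two bonds that change order without forming or breaking appear as C6-O2 with a bond order of 1.44 at the transition state and C3-N7 with a bond order of 1.47. On average the four forming and breaking bonds stand at 56% of their change in bond order. The blind forecast that the transition state would be central holds: the saddle point is central.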